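The forecaster could see the two drawn structures, the list of bonds that change, and the level and medium of the calculation; it could see no energy, no length and no bond order. The reactant `N[c:4]1[cH:7][c:8]([CH3:3])[cH:1][nH:5]1` is a five-membered ring of four carbons and the nitrogen N5, with an amino group on C4 and the methyl carbon C3 on C8. In the product `N[C+:4]1[CH:7]=[C-:8][C@H:1]([CH3:3])[NH:5]1` the methyl group stands on the neighbouring ring carbon C1, which also keeps its hydrogen and is drawn with four single bonds. C8 is drawn with a negative formal charge and C4 with a positive one. C3-C1 forms and C3-C8 breaks. The three reacting atoms C3, C8 and C1 make up a three-membered ring at the transition state.

The forecaster reasoned that the ring would give up its cyclic conjugation when C1 becomes tetrahedral. It reasoned that the positive charge on C4 would be supported by the lone pairs of the amino group and of N5, but that this support should only partly pay for the separation of charge. The product was therefore expected to lie high above the reactant. The forecaster concluded that the transition state should look like the product and should come late on the path. For the geometry, the forecaster pictured the methyl carbon bridging the edge between C8 and C1, with both partial bonds expected to be stretched beyond a normal single bond. The forecaster argued that the forming bond should be the shorter of the two, since the step was expected to cost energy. The forecaster thought that the barrier should collect three costs: the cleavage of the bond to the methyl group, the loss of the cyclic conjugation, and the creation of separated charges with no medium around them.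

Geometry comes before energy. The calculation starts from C3-C8 at 1.50 Å at the reactant end of the path and ends with C3-C1 at 1.53 Å at the product end of the path. Between them, at the saddle point, C3-C8 at the transition state, 1.92 Å, is longer than C3-C1, 1.85 Å. How far each bond has changed is a matter of bond orders, and here the charges are IAO charges and the bond orders are of Wiberg's kind, in the IAO basis, at B3LYP-D3(BJ)/def2-SVP. The calculation gives a C3-C1 bond order of 0.55 at the transition state and a C3-C8 bond order of 0.46. In terms of progress, C3-C1 has covered 54% of the way to its product bond order, and C3-C8 has covered 56% of the way to its product bond order. For the pair, C3-C8 and C3-C1 are about equally far along at the transition state, and the calculation assigns a synchronicity of 0.98 at the transition state. As for the course of the change, along the path the bonds change in one stage. The charges tell where the electrons go while the methyl group bridges. On the carbon that the methyl group leaves, the calculation gives -0.04 e on C8 at the reactant end of the path and -0.29 e on C8 at the transition state. On the carbon that receives it, the values are -0.13 e on C1 at the reactant end of the path and 0.02 e on C1 at the transition state.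

The question of height remains. For the energies, barriers are counted from the minimum at the reactant end of the path; unless something else is named they are given in electronic energy, in the gas phase, at M06-2X/def2-TZVP//B3LYP-D3(BJ)/def2-SVP. The calculation gives a reaction energy of 53.1 kcal/mol in electronic energy between the minima at the two ends of the path at M06-2X/def2-TZVP//B3LYP-D3(BJ)/def2-SVP in the gas phase. For the climb to the saddle point it gives a barrier of 84.8 kcal/mol in electronic energy above the minimum at the reactant end of the path at M06-2X/def2-TZVP//B3LYP-D3(BJ)/def2-SVP in the gas phase.

The verdicts go guess by guess. On the forming bond, the blind forecast of 1.92 Å for C3-C1 at the transition state came out 0.07 Å too long, which counts as a hit. On the breaking bond, the forecast of 2.02 Å for C3-C8 came out 0.10 Å too long, which counts as a hit. On the place of the saddle point along the path, the blind forecast that the transition state would be late does not hold: this is a central transition state. On the height, the blind forecast of 66.0 kcal/mol for the barrier in electronic energy above the minimum at the reactant end of the path at M06-2X/def2-TZVP//B3LYP-D3(BJ)/def2-SVP in the gas phase came out 18.8 kcal/mol too low.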